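In `OC[CH-:2][NH+:7]=[CH2:4].N[CH:3]=O>>N[C:3](=O)[CH2:4][NH:7][CH2:2]CO`, the bonds to be made are C2-H3 and C4-C3, and the bond to be broken is C3-H3. The class of this step gathers steps that start from two molecules, drawn from a public data set and recomputed alike, in each of which, as here, a carbon-carbon bond forms, a carbon-hydrogen bond forms, a carbon-hydrogen bond breaks and a carbon-nitrogen double bond becomes a single bond. Membership goes by the changing bonds and by which of them share an atom, not by what else the molecules bear; the largest member has 9 non-hydrogen atoms. One reactant, `[CH2:4]=[NH+:7][CH-:2]CO`, is an azomethine ylide: a chain of three atoms, C2, N7 and C4, with a formal negative charge on C2 and a formal positive charge on N7. C2 carries one hydrogen and a hydroxymethyl group; N7 carries one hydrogen and is joined to C2 by a single bond and to C4 by a double bond; C4 is a methylene end. The other reactant, `N[CH:3]=O`, is formamide, in which the carbonyl carbon C3 bears H3, the doubly bound oxygen and the amino group. H3 passes from C3 to C2 in the same step in which C3 attaches to C4, and the reacting atoms C2, N7, C4, C3 and H3 form a ring of five atoms at the saddle point. C4-N7 drops to a single bond. In the product, `N[C:3](=O)[CH2:4][NH:7][CH2:2]CO`, the new bond C4-C3 links the methylene carbon C4 to the carbonyl carbon of an amide, the new bond C2-H3 makes C2 a methylene carbon bearing the hydroxymethyl group, and N7, now without formal charge, is a secondary amine nitrogen bearing one hydrogen. On geometries from B3LYP-D3(BJ)/def2-SVP throughout: electronic energies in the gas phase, with barriers from the separated molecules. The barrier of this step: 13.5 kcal/mol at B3LYP-D3(BJ)/def2-SVP; 16.3 kcal/mol at ωB97M-V/def2-TZVP; the move, +2.8 kcal/mol. For that change the class's median is +3.3 kcal/mol over 54 steps computed alike; eight of ten lie between +0.2 kcal/mol and +5.4 kcal/mol; this step lies inside that span. For a next step of this class computed alike, add the class's median to its barrier at B3LYP-D3(BJ)/def2-SVP and allow 3.1 kcal/mol either way for the barrier at ωB97M-V/def2-TZVP: in the class itself that held for eight of ten or more of the steps. 2.8 kcal/mol is this step's miss with nothing added, 0.5 kcal/mol its miss with the median added (13.5 kcal/mol gives 16.8 kcal/mol, against 16.3 kcal/mol at ωB97M-V/def2-TZVP); the second is within the allowance. The 54 steps counted include this step.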